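`Fc1ccccc1[C@H:2]1[CH:5]=[CH:8][CH2:9][N:1]=[N:6]1>>Fc1ccccc1/[CH:2]=[CH:5]/[CH:8]=[CH2:9].[N:1]#[N:6]`

`C[C@H:2]1[CH:5]=[CH:8][CH2:9][N:1]=[N:6]1>>C/[CH:2]=[CH:5]/[CH:8]=[CH2:9].[N:1]#[N:6]`

As drawn, from left to right, either reaction is a retro-Diels-Alder loss of dinitrogen from a 3,6-dihydropyridazine to a diene.

A single change separates the two structures: the 2-fluorophenyl member bears a 2-fluorophenyl group on C2, and the methyl member bears a methyl group there. Each reactant is a six-membered ring with two adjacent nitrogen atoms. Going round it, C2 is joined to C5, C5 is double-bonded to C8, C8 is joined to the methylene carbon C9, C9 is joined to N1, N1 is double-bonded to N6, and N6 closes the ring back to C2. C2 also carries one hydrogen and is a stereocentre. The bond changes are the same in both members. Two bonds break in the same step, C2-N6 and C9-N1, and the ring opens. C2-C5 rises to a double bond, C8-C9 rises to a double bond, N1-N6 rises to a triple bond, and C5-C8 drops to a single bond. The changed group stands directly on C2, one end of the breaking bond C2-N6. In the 2-fluorophenyl member, the fluorine is on the phenyl ring carbon adjacent to the one bonded to C2, further off from the reacting atoms. The products are dinitrogen, from N1 and N6, and an open-chain diene along C2, C5, C8 and C9, drawn trans across C2-C5, with the changed group on C2 and a methylene end at C9.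

Which barrier is the lower is said only for gaps over 1.0 kcal/mol; both members' barriers are counted from the reactant at its lowest located minimum; the numbers compared are barriers at B3LYP-D3(BJ)/def2-SVP in the gas phase; both kinds of energy are computed on one set of geometries, optimised at B3LYP-D3(BJ)/def2-SVP, with the harmonic frequencies from there; a free energy here means 298.15 K and an ideal gas at 1 atm for every molecule.

In electronic energy the calculation gives 6.0 kcal/mol for the 2-fluorophenyl member and 8.4 kcal/mol for the methyl member: the 2-fluorophenyl member has the lower barrier, by 2.4 kcal/mol.

The 2-fluorophenyl member comes to a barrier of 4.8 kcal/mol in free energy, the methyl member to one of 6.5 kcal/mol, a gap of 1.7 kcal/mol with the 2-fluorophenyl member as the lower.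

The change from electronic energy to free energy moves the 2-fluorophenyl member's barrier by -1.2 kcal/mol and the methyl member's by -1.9 kcal/mol; with its sign, as the methyl member's barrier less the 2-fluorophenyl member's, the gap reads +2.4 kcal/mol and then +1.7 kcal/mol: a move of 0.7 kcal/mol.

Among 315 counted pairs that 253 reactions of the class form, a single barrier moves by a median of 1.8 kcal/mol, the gap of a pair by a median of 0.4 kcal/mol, signs left aside; eight of ten gaps stay within 0.7 kcal/mol; where the gap is called in electronic energy, in 144 pairs, the order holds in free energy in 120, turns in none and is too close to call in 24; this pair is among those counted.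

When a further pair of the class is taken up, the gap in electronic energy carries over to free energy as it is, within 0.7 kcal/mol in eight cases of ten; a barrier by itself moves by 1.8 kcal/mol in the median, at least twice as far as a gap (0.4 kcal/mol); what is counted is what the change of the kind of energy does to a pair's gap, not the error of the harmonic treatment.

For this pair the gap's move is 0.7 kcal/mol: within the 0.7 kcal/mol that covers eight cases of ten; the 2-fluorophenyl member has the lower barrier in electronic energy and in free energy alike: the order holds.

How often such an estimate holds was counted on some computed cases of the class; for further cases it may hold less often.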